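Looking at `CC(C)C(C)[N:2]([CH:9]=[O:7])[CH3:3]`, the forecaster thought of a cyclic fragmentation in which two hydrogens meet across a small ring. Let us put the atoms on the board ourselves. N2 carries three carbon neighbours: the formyl carbon C9, the methyl carbon C3 and the branched alkyl group. C9 bears H9 and the oxygen O7; C3 bears H3. On the product side we have `[O+:7]#[C-:9]`, `CC(C)C(C)[N:2]=[CH2:3]` and `[H][H]`. Between the two pictures C9-H9 breaks, C3-H3 breaks, N2-C9 breaks, and H9-H3 forms. In the imine C3-N2 rises to a double bond, and in carbon monoxide C9-O7 rises to a triple bond. The reacting atoms C9, N2, C3, H3 and H9 close a ring of five.

Now the reasoning toward numbers. The forecaster reasoned that three strong bonds are given up and that the returns on the other side would not pay for them. It reasoned that the hydrogens carry hardly any charge and would have poor overlap in so small a ring, so it expected a barrier at the upper range for fragmentations of this kind. The forecaster judged the branched alkyl group to be a spectator. It thought the step should cost energy overall, and it concluded that so much reorganisation of bonds should put the transition state late. Both bonds from carbon to hydrogen should then be stretched substantially. The forecaster expected the greater stretch in the methyl one, because it thought that hydrogen would be the harder one to release.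

We turn to the saddle point itself, beginning with geometry. The calculation gives H9-H3 at 0.90 Å and C9-H9 at 1.57 Å and C3-H3 at 1.64 Å and N2-C9 at 1.81 Å at the transition state. For the electronic side we need a convention: charges are IAO charges and bond orders are Wiberg bond orders in the IAO basis, at B3LYP-D3(BJ)/def2-SVP on the data set's geometries. On the two bonds from carbon to hydrogen, the bond order of C9-H9 at the transition state, 0.33, and that of C3-H3, 0.32, are about the same. Next to them the calculation gives an H9-H3 bond order of 0.55 at the transition state and an N2-C9 bond order of 0.58. On how far each pair stands: at the transition state, C3-H3 and C9-H9 are about equally far along, and at the transition state, H9-H3 and N2-C9 are about equally far along. Over the whole ring, the four forming and breaking bonds have made 59% of their change in bond order on average at the transition state, and the calculation gives a synchronicity of 0.94 at the transition state. The two hydrogens come out with 0.05 e on H9 at the transition state and -0.03 e on H3.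

Now the heights. Our convention is this: barriers are counted from the reactant as the data set optimised it on its own; unless something else is named they are given in electronic energy, in the gas phase, at B3LYP-D3/TZVP. The saddle point and the energies, at B3LYP-D3/TZVP, come from the RGD1 data set, which assigned the saddle point to this reaction with a trained classifier and reports no path followed from it at a DFT level; ours, on the data set's geometries, are the bond orders and charges, at B3LYP-D3(BJ)/def2-SVP. For the climb the calculation gives an 87.8 kcal/mol barrier in electronic energy at B3LYP-D3/TZVP in the gas phase (above the reactant as the data set optimised it on its own). Between the two sides it gives a 50.3 kcal/mol reaction energy in electronic energy at B3LYP-D3/TZVP in the gas phase (between the molecules of the two sides, each as the data set optimised it on its own). For the way back it gives a 37.5 kcal/mol reverse barrier in electronic energy at B3LYP-D3/TZVP in the gas phase (above the separate products, each as the data set optimised it on its own).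

That leaves the verdicts, item by item. On the height: the blind forecast of 78.0 kcal/mol for the barrier in electronic energy at B3LYP-D3/TZVP in the gas phase (above the reactant as the data set optimised it on its own) was 9.8 kcal/mol too low. On the formyl hydrogen's bond: the blind forecast of 1.42 Å for C9-H9 at the transition state was 0.15 Å too short, which counts as a hit. On the methyl hydrogen's bond: the forecast of 1.55 Å for C3-H3 was 0.09 Å too short, which counts as a hit. On the place of the saddle point between the two sides: the blind forecast that the transition state would be late does not hold: this is a central transition state.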